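`COC(=O)[N-:2]/[N+:8](C)=[N:4]/C.c1coc([C:3]#[CH:6])c1`

The ring in which the bonds change holds five atoms, N2, N8 and N4 of one molecule and C3 and C6 of the other, in the reaction `COC(=O)[N-:2]/[N+:8](C)=[N:4]/C.c1coc([C:3]#[CH:6])c1>>COC(=O)[N:2]1[N:8](C)[N:4](C)[C:3](c2ccco2)=[CH:6]1`.

The step drawn here, read from left to right, is a 1,3-dipolar cycloaddition of an azimine to an alkyne.

In `C/[N:4]=[N+:8](\C)[N-:2]C(=O)OC` the chain of three nitrogen atoms carries the ester group on N2 and a methyl group on each of N8 and N4, with the formal negative charge on N2 and the formal positive charge on N8. In `[CH:6]#[C:3]c1ccco1` a furan ring bears the carbon-carbon triple bond through C3, and C6 is the terminal carbon with its hydrogen. The new bonds are N4-C3 and N2-C6, and they close the ring of `COC(=O)[N:2]1[CH:6]=[C:3](c2ccco2)[N:4](C)[N:8]1C`. N4-N8 drops to a single bond, and C3-C6 drops to a double bond. The furan ring stays on C3, and the ester group stays on N2.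

This discussion concerns one saddle point, and every barrier below belongs to that same structure. How high does it stand above the separated molecules? How far does the figure move from one kind of energy to the next, and in which direction? And where does the step end?

Throughout, barriers are counted from the separated molecules; unless something else is named they are given in electronic energy, in the gas phase, at ωB97M-V/def2-TZVP//B3LYP-D3(BJ)/def2-SVP. The calculation places the saddle point at a barrier of 10.1 kcal/mol in electronic energy above the separated molecules at ωB97M-V/def2-TZVP//B3LYP-D3(BJ)/def2-SVP in the gas phase.

The next kind of energy brings a barrier of 11.0 kcal/mol in electronic energy with zero-point energy above the separated molecules at ωB97M-V/def2-TZVP//B3LYP-D3(BJ)/def2-SVP in the gas phase. As a shift, going from electronic energy to electronic energy with zero-point energy at B3LYP-D3(BJ)/def2-SVP in the gas phase moves the barrier, counted from the separated molecules, by 0.9 kcal/mol, which counts as about the same. Enthalpy brings a barrier of 10.6 kcal/mol in enthalpy above the separated molecules at ωB97M-V/def2-TZVP//B3LYP-D3(BJ)/def2-SVP in the gas phase. For this kind, going from electronic energy to enthalpy at B3LYP-D3(BJ)/def2-SVP in the gas phase moves the barrier, counted from the separated molecules, by 0.5 kcal/mol, which counts as about the same.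

The free energy of activation is the difference in Gibbs free energy between the transition state and the reactants at a stated temperature and standard state.

The computed saddle point then stands at a barrier of 23.7 kcal/mol in free energy (harmonic, 1 atm) above the separated molecules at ωB97M-V/def2-TZVP//B3LYP-D3(BJ)/def2-SVP in the gas phase. Expressed as a shift, going from electronic energy to free energy (harmonic, 1 atm) at B3LYP-D3(BJ)/def2-SVP in the gas phase raises the barrier, counted from the separated molecules, by 13.6 kcal/mol. Another treatment of the low modes leads to a barrier of 24.7 kcal/mol in free energy (low modes after Grimme, 1 atm) above the separated molecules at ωB97M-V/def2-TZVP//B3LYP-D3(BJ)/def2-SVP in the gas phase. Here, going from electronic energy to free energy (low modes after Grimme, 1 atm) at B3LYP-D3(BJ)/def2-SVP in the gas phase raises the barrier, counted from the separated molecules, by 14.6 kcal/mol.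

A change of standard state comes next, and the harmonic treatment yields a barrier of 21.8 kcal/mol in free energy (harmonic, 1 M) above the separated molecules at ωB97M-V/def2-TZVP//B3LYP-D3(BJ)/def2-SVP in the gas phase. The corresponding shift is this: going from electronic energy to free energy (harmonic, 1 M) at B3LYP-D3(BJ)/def2-SVP in the gas phase raises the barrier, counted from the separated molecules, by 11.7 kcal/mol. The last kind of energy in this series gives a barrier of 22.8 kcal/mol in free energy (low modes after Grimme, 1 M) above the separated molecules at ωB97M-V/def2-TZVP//B3LYP-D3(BJ)/def2-SVP in the gas phase. At this final stage, going from electronic energy to free energy (low modes after Grimme, 1 M) at B3LYP-D3(BJ)/def2-SVP in the gas phase raises the barrier, counted from the separated molecules, by 12.7 kcal/mol.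

The step shows a reaction energy of -54.7 kcal/mol in electronic energy between the minima at the two ends of the path at B3LYP-D3(BJ)/def2-SVP in the gas phase.

The step has a reaction energy of -56.2 kcal/mol in electronic energy between the minima at the two ends of the path at ωB97M-V/def2-TZVP//B3LYP-D3(BJ)/def2-SVP in the gas phase.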